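The forecaster thought at once of a formyl group handed along a three-carbon frame. I keep that thought and check the drawing for myself.

The reactant is `C/[C:1](O)=[C:8](/O)[CH:6](O)[CH:2]=O`. The product is `C[C:1](O)([CH:2]=O)/[C:8](O)=[CH:6]/O`. The formyl carbon is C2. In the reactant it is bonded to C6. In the product it is bonded to C1. So C1-C2 forms and C6-C2 breaks. In the reactant C8-C1 is the double bond, and it drops to a single bond in the product. The bond C6-C8 is single in the reactant and rises to a double bond in the product. The atoms C1, C8, C6 and C2 make a ring of four at the saddle point. That is all the drawing tells me.

Now the forecast. The forecaster reasoned that a shift of a carbon group is costly because the old carbon-carbon bond must be partly given up while the new one is only partly made. It reasoned that the migrating carbon also has to span the gap between the two outer carbons of the frame. The forecaster argued that the hydroxyl groups would feed electron density into the frame and so steady the partly detached formyl carbon. It thought the formyl carbonyl would take up density as well, so the cost should sit below that of a plain alkyl shift. The forecaster judged that the product should lie slightly above the reactant, and it held that this nudge would still leave the transition state central. It expected two partial bonds alike in length, with C6-C2 guessed the slightly longer one.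

I turn to the geometry. The calculation gives lengths of 1.89 Å for C1-C2 and 1.92 Å for C6-C2 at the transition state. I want bond orders next, and I fix their meaning: the bond orders are of Wiberg's kind, in the IAO basis and the charges are IAO charges, at B3LYP-D3(BJ)/def2-SVP on the data set's geometries. Around the formyl carbon the calculation gives a C1-C2 bond order of 0.51 at the transition state and a C6-C2 bond order of 0.52. On how far each has come: C1-C2 stands at 53% of its change in bond order, and C6-C2 stands at 46% of its change in bond order. The frame shows a C6-C8 bond order of 1.16 and a C8-C1 bond order of 1.14.

Now I need energies. The convention: unless something else is named, an energy here is an electronic energy at B3LYP-D3/TZVP in the gas phase, and a barrier is counted from the reactant as the data set optimised it on its own. The energies are the RGD1 data set's own, at B3LYP-D3/TZVP; the set assigned the saddle point to this reaction with a trained classifier and reports no path followed from it at a DFT level; bond orders and charges are ours, at B3LYP-D3(BJ)/def2-SVP on the data set's geometries. The calculation gives a 51.4 kcal/mol barrier in electronic energy at B3LYP-D3/TZVP in the gas phase (above the reactant as the data set optimised it on its own). For the balance of the two sides it gives a reaction energy of -1.8 kcal/mol in electronic energy at B3LYP-D3/TZVP in the gas phase (between the molecules of the two sides, each as the data set optimised it on its own). For the back reaction it gives a reverse barrier of 53.2 kcal/mol in electronic energy at B3LYP-D3/TZVP in the gas phase (above the product as the data set optimised it on its own).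

I go through the guesses one at a time. On the height: the blind forecast of 35.0 kcal/mol for the barrier in electronic energy at B3LYP-D3/TZVP in the gas phase (above the reactant as the data set optimised it on its own) came out 16.4 kcal/mol too low. On where the saddle point stands: the blind forecast that the transition state would be central holds: the saddle point is central. On the new bond: the blind forecast of 2.10 Å for C1-C2 at the transition state came out 0.21 Å too long. On the old bond: the forecast of 2.15 Å for C6-C2 came out 0.23 Å too long.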